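`c1cc(/C=C/C(OC[C@]2(CO[C@@H]([O:6][C@H:7]3[C@H:11]([OH:3])[C@@H:8]([CH2:1]O)[O:9][C@@H:10]([C@@H:5]3[OH:4])[OH:2])[C@@H]2O)O)=O)ccc1`

Look first at what sits on the ring: hydroxyl groups on C5, C10 and C11, the hydroxymethyl carbon C1 on C8, and on C7 the oxygen O6, which links to a furanose ring bearing a cinnamate ester.

`c1cc(/C=C/C(OC[C@]2(CO[C@@H]([O:6][C@H:7]3[C@H:11]([OH:3])[C@@H:8]([CH2:1]O)[O:9][C@@H:10]([C@@H:5]3[OH:4])[OH:2])[C@@H]2O)O)=O)ccc1`

The origin of both geometries and energies is OrbMol v2 (a neural network potential). The moving part is the ring C5-C10-O9-C8-C11-C7, with O9 as its one ring oxygen. What happens here is a tetrahydropyran ring moving out of its chair. What do you start from? The chair is the one in which O4 on C5 is axial, O2 on C10 is equatorial, C1 on C8 is axial, O3 on C11 is axial and O6 on C7 is axial. Whether this chair is the lower of the two was not computed. Where does the ring go? From the chair the ring passes to a twist-boat.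

The forecaster read this as a sugar ring in its unfavourable chair, with almost every substituent axial. The forecaster took the syn-diaxial contact between O6 and C1, worsened by the large ring attached to O6, as the main strain, while O4 and O3 on the other face could partly offset theirs through a hydrogen bond. Leaving the chair, the forecaster reasoned, splayed C1 and O6 apart at once, releasing strain along the path and cutting the usual torsional cost of eclipsing. Stretching the hydrogen bond between O4 and O3 restored some of that cost, though the forecaster saw hydroxyl chains re-forming on the way. The forecaster therefore pictured a shallow, early saddle point and a twist-boat level with the start or below it.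

Now to the calculation. Barriers start from the starting minimum, in gas-phase electronic energy. The path out of the chair climbs over a barrier of 3.3 kcal/mol. The path started from a single starting conformer. And the forecast? For the barrier the forecast stood at 5.0 kcal/mol, 1.7 kcal/mol too high. What does the ring's shape do on the way? The ring's puckering amplitude reads 0.51 Å in the transition structure, against 0.52 Å in the chair and 0.72 Å in the twist-boat. And the end of the path? The end lies at -0.3 kcal/mol against the start, which counts as level. The potential imitates ωB97M-V with def2-TZVPD. What lies outside this path? Other ways out of this chair, and the other chair, were not computed.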